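`CC(C)(C)O[CH2:7][C:8][N:3](C)C`

Start with what is drawn. C8 is the carbene carbon: it carries a dimethylamino group through N3 and is joined to C7. C7 is a methylene carbon bearing a tert-butoxy group through oxygen, and H7 is one of its two hydrogens. The step as drawn is `CC(C)(C)O[CH2:7][C:8][N:3](C)C>>CC(C)(C)O/[CH:7]=[CH:8]/[N:3](C)C`.

The step drawn here, read from left to right, is a 1,2-shift of hydrogen in a singlet carbene.

The new bond H7-C8 forms, H7-C7 breaks, and C7-C8 rises to a double bond. The tert-butoxy and dimethylamino groups stay where they are, now on the two ends of that double bond. How high is the barrier for this move? And when a chemist quotes "the barrier", which figure is meant: how far apart do the different kinds of energy stand, and how much does the figure move with the method?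

What follows is electronic energy at ωB97M-V/def2-TZVP on geometries from B3LYP-D3(BJ)/def2-SVP in the gas phase, with each barrier counted from the reactant at its lowest located minimum, wherever nothing else is named. For H7 crossing from C7 to C8, the calculation finds a barrier of 29.4 kcal/mol in electronic energy above the reactant at its lowest located minimum at ωB97M-V/def2-TZVP//B3LYP-D3(BJ)/def2-SVP in the gas phase.

Now go through the kinds of energy one at a time. With zero-point energy included, the step shows a barrier of 26.1 kcal/mol in electronic energy with zero-point energy above the reactant at its lowest located minimum at ωB97M-V/def2-TZVP//B3LYP-D3(BJ)/def2-SVP in the gas phase. Going from electronic energy to electronic energy with zero-point energy at B3LYP-D3(BJ)/def2-SVP in the gas phase lowers the barrier, counted from the reactant at its lowest located minimum, by 3.3 kcal/mol.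

The enthalpy of activation is the difference in heat content between the saddle point and the reactant. For this step the figure is a barrier of 26.1 kcal/mol in enthalpy above the reactant at its lowest located minimum at ωB97M-V/def2-TZVP//B3LYP-D3(BJ)/def2-SVP in the gas phase. Going from electronic energy to enthalpy at B3LYP-D3(BJ)/def2-SVP in the gas phase lowers the barrier, counted from the reactant at its lowest located minimum, by 3.3 kcal/mol.

Free energy is the next stop, and here the step stands at a barrier of 26.0 kcal/mol in free energy (harmonic, 1 atm) above the reactant at its lowest located minimum at ωB97M-V/def2-TZVP//B3LYP-D3(BJ)/def2-SVP in the gas phase. Going from electronic energy to free energy (harmonic, 1 atm) at B3LYP-D3(BJ)/def2-SVP in the gas phase lowers the barrier, counted from the reactant at its lowest located minimum, by 3.4 kcal/mol. The treatment of the low modes comes next, and it brings a barrier of 25.9 kcal/mol in free energy (low modes after Grimme, 1 atm) above the reactant at its lowest located minimum at ωB97M-V/def2-TZVP//B3LYP-D3(BJ)/def2-SVP in the gas phase. Going from electronic energy to free energy (low modes after Grimme, 1 atm) at B3LYP-D3(BJ)/def2-SVP in the gas phase lowers the barrier, counted from the reactant at its lowest located minimum, by 3.5 kcal/mol. The standard state is the last thing to change, and the step then carries a barrier of 26.0 kcal/mol in free energy (harmonic, 1 M) above the reactant at its lowest located minimum at ωB97M-V/def2-TZVP//B3LYP-D3(BJ)/def2-SVP in the gas phase. With the low modes treated as before, the entry is a barrier of 25.9 kcal/mol in free energy (low modes after Grimme, 1 M) above the reactant at its lowest located minimum at ωB97M-V/def2-TZVP//B3LYP-D3(BJ)/def2-SVP in the gas phase.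

Now keep the structures and change the method. On the geometries optimised at B3LYP-D3(BJ)/def2-SVP, the saddle point's and those of the minima on both sides, the barrier in electronic energy above the reactant at its lowest located minimum in the gas phase comes to 28.1 kcal/mol at B3LYP-D3(BJ)/def2-SVP, 28.8 kcal/mol at B3LYP/6-31G(d), 29.9 kcal/mol at M06-2X/6-311+G(d,p), 28.2 kcal/mol at ωB97X-D/def2-SVP and 29.4 kcal/mol at ωB97M-V/def2-TZVP. Taking the methods one by one, with B3LYP-D3(BJ)/def2-SVP as the reference, B3LYP/6-31G(d)//B3LYP-D3(BJ)/def2-SVP moves the barrier, counted from the reactant at its lowest located minimum, by no more than 0.7 kcal/mol, in electronic energy in the gas phase: the two values count as about the same. Next in the line, with B3LYP-D3(BJ)/def2-SVP as the reference, M06-2X/6-311+G(d,p)//B3LYP-D3(BJ)/def2-SVP gives a barrier, counted from the reactant at its lowest located minimum, that is 1.8 kcal/mol higher, in electronic energy in the gas phase. The last comparison runs the same way: with B3LYP-D3(BJ)/def2-SVP as the reference, ωB97X-D/def2-SVP//B3LYP-D3(BJ)/def2-SVP moves the barrier, counted from the reactant at its lowest located minimum, by no more than 0.1 kcal/mol, in electronic energy in the gas phase: the two values count as about the same.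

That leaves the far side of the saddle point, where H7 sits on C8 and the double bond C7-C8 is in place.

The step has a reaction energy of -32.8 kcal/mol in electronic energy between the minima at the two ends of the path at B3LYP-D3(BJ)/def2-SVP in the gas phase.

It also shows a reaction energy of -28.3 kcal/mol in electronic energy between the minima at the two ends of the path at ωB97M-V/def2-TZVP//B3LYP-D3(BJ)/def2-SVP in the gas phase.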